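`C[C:8](N)([CH:9]=[C:4]=O)[CH2:6]O`

A: The ring in which the bonds change has four atoms: C8, C9, C4 and C6. The reactant is `C[C:8](N)([CH:9]=[C:4]=O)[CH2:6]O`. C8 carries a methyl group, an amino group, the hydroxymethyl carbon C6 and the ketene arm that begins at C9.

B: And the product?

A: It is `C/[C:8](N)=[CH:9]/[C:4](=O)[CH2:6]O`. C6 with its hydroxyl group now sits on C4, the former ketene carbon, which is a ketone carbon in the product. So C6-C8 breaks and C6-C4 forms.

B: What happens to the two bonds between them, as drawn?

A: C4-C9 drops to a single bond. C8-C9 rises to a double bond. The amino group and the methyl group stay on C8.

B: So the hydroxymethyl group changes its place by two carbons, and C9 closes the ring without changing partners. How far is C6 from each of its two partners at the saddle point?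

A: The calculation gives this comparison: C6-C8 at the transition state, 2.28 Å, is longer than C6-C4, 2.06 Å.

B: Lengths are one thing. What do the bond orders say, and what do you mean by them?

A: Here by bond order is meant the Wiberg bond order in the IAO basis, by charge the IAO charge, at B3LYP-D3(BJ)/def2-SVP on the data set's geometries. The calculation gives a C6-C8 bond order of 0.29 at the transition state and a C6-C4 bond order of 0.42.

B: As shares of the change between the two sides?

A: On each bond's share: C6-C8 has made 70% of its change in bond order, and C6-C4 has made 44% of its change in bond order.

B: And the two bonds of the backbone?

A: The calculation gives a C4-C9 bond order of 1.57 and a C8-C9 bond order of 1.03.

B: The group in the middle is held by two partial bonds. How is the charge spread over C6 and its two partners?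

A: The calculation finds C6 with a charge of -0.19 e, C4 with a charge of 0.35 e and C8 with a charge of 0.26 e.

B: Does the saddle point look like the reactant or like the product?

A: From the calculation, on average the two forming and breaking bonds stand at 57% of their change in bond order at the transition state, and this is a central transition state.

B: Then the energies. What is the convention?

A: For what comes next, energies are given in electronic energy at B3LYP-D3/TZVP in the gas phase, unless something else is named, and a barrier is counted from the reactant as the data set optimised it on its own. The energies are the RGD1 data set's own, at B3LYP-D3/TZVP; the set assigned the saddle point to this reaction with a trained classifier and reports no path followed from it at a DFT level; bond orders and charges are ours, at B3LYP-D3(BJ)/def2-SVP on the data set's geometries. The data set lists this step in the opposite direction: the side told here as the reactant is the one that it lists as the product, and the barrier told here is counted from the data set's own energies of the saddle point and of that side.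

B: How high is the barrier for this four-membered arrangement?

A: The calculation gives a barrier in electronic energy at B3LYP-D3/TZVP in the gas phase (above the reactant as the data set optimised it on its own) that comes to 50.8 kcal/mol.

B: And how do the ketene side and the ketone side compare?

A: The calculation gives a reaction energy in electronic energy at B3LYP-D3/TZVP in the gas phase (between the molecules of the two sides, each as the data set optimised it on its own) that comes to -27.3 kcal/mol.

B: What does the way back cost?

A: For the back reaction the calculation gives a 78.1 kcal/mol reverse barrier in electronic energy at B3LYP-D3/TZVP in the gas phase (above the product as the data set optimised it on its own).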